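Two diazo ketones, and I start with what is drawn. `[N-:8]=[N+:1]=[CH:9][C:5](=O)[CH2:7]CC1CCC1` and `N#Cc1cccc(C[CH2:7][C:5](=O)[CH:9]=[N+:1]=[N-:8])c1` share one core. C5 is the carbonyl carbon. It carries the diazo carbon C9 on one side and the methylene C7 on the other. N1 sits on C9, and N8 is the end nitrogen. In this step C7 moves from C5 to C9: C7-C5 breaks, C7-C9 forms and C9-N1 breaks. Dinitrogen leaves and a ketene remains.

What differs? C7 is bonded to a second methylene, and that methylene carries the varied group: a cyclobutyl group in one member, a 3-cyanophenyl group in the other. The change sits on none of the reacting atoms. It sits on the carbon next to C7.

What would that do to the barrier? The forecaster reasoned that the cyano group would pull electron density from C7 through the methylene. It argued that this would make C7 a marginally poorer migrating group. It also thought the aryl member might find a lower reactant minimum by folding the arene over the diazo ketone, and that this would raise its barrier measured from that minimum. The forecaster judged both effects weak because of the intervening methylene. It expected the two barriers to be about the same, with a small gap favouring the cyclobutyl member.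

What follows is electronic energy at ωB97M-V/def2-TZVP on geometries from B3LYP-D3(BJ)/def2-SVP in the gas phase wherever nothing else is named, with each barrier counted from the reactant at its lowest located minimum. The blind forecast that the two barriers would come out about the same does not hold: the barrier in electronic energy above the reactant at its lowest located minimum at ωB97M-V/def2-TZVP//B3LYP-D3(BJ)/def2-SVP in the gas phase for the cyclobutyl member, 33.4 kcal/mol, is lower than that for the 3-cyanophenyl member, 35.1 kcal/mol. Set side by side, the barrier in electronic energy above the reactant at its lowest located minimum at ωB97M-V/def2-TZVP//B3LYP-D3(BJ)/def2-SVP in the gas phase of the 3-cyanophenyl member lies 1.7 kcal/mol above that of the cyclobutyl member. On the size of that difference, the blind forecast of 0.5 kcal/mol for the gap between the two barriers in electronic energy above the reactant at its lowest located minimum at ωB97M-V/def2-TZVP//B3LYP-D3(BJ)/def2-SVP in the gas phase came out 1.2 kcal/mol too small.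

Now the transition states. I want each bond on its own. Bond orders are Wiberg bond orders in the IAO basis and charges are IAO charges, at B3LYP-D3(BJ)/def2-SVP. The varied group sits next to C7. The bonds to ask about are the two at C7, each set against C9-N1.

I take the cyclobutyl member: at the transition state of the cyclobutyl member, C9-N1 is further along than C7-C9. Staying with that member, at the transition state of the cyclobutyl member, C9-N1 is further along than C7-C5. Now the 3-cyanophenyl member: C9-N1 is further along than C7-C9 at the transition state of the 3-cyanophenyl member. And for its other bond at C7, C9-N1 is further along than C7-C5 at the transition state of the 3-cyanophenyl member.

Next, the nitrogen that is leaving. Here the calculation places 0.05 e on N1 at the transition state of the cyclobutyl member and 0.03 e on N1 at the transition state of the 3-cyanophenyl member.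

Then the reacting carbons and the three forming and breaking bonds as a group. The two members are about the same in the mean share of their change in bond order that the three forming and breaking bonds have made, the charge on C7, the charge on C5, the charge on C9 and the synchronicity, all at the transition state.

Where does the step end? At dinitrogen and a ketene, in both members. For that end point, the reaction energy in electronic energy between the separate, relaxed molecules of the two sides at ωB97M-V/def2-TZVP//B3LYP-D3(BJ)/def2-SVP in the gas phase for the cyclobutyl member, -32.3 kcal/mol, and that for the 3-cyanophenyl member, -31.6 kcal/mol, are about the same.

I close by looking at the barriers once more: the barrier in electronic energy above the reactant at its lowest located minimum at B3LYP-D3(BJ)/def2-SVP in the gas phase for the cyclobutyl member, 43.6 kcal/mol, and that for the 3-cyanophenyl member, 44.2 kcal/mol, are about the same.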